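`C/[CH:8]=[CH:7]\C.N[O:5][CH:3]=O`

Two bonds have to be made, C8-C3 and C7-O5, and one has to be given up: C3-O5 breaks. The alkene `C/[CH:8]=[CH:7]\C` offers C8 and C7, joined by a double bond. The other molecule, `N[O:5][CH:3]=O`, has the formyl carbon C3 bound to the oxygen O5, which also carries the amino group. In the product `C[CH:8]([CH:3]=O)[CH:7](C)[O:5]N` the formyl group stands on C8 and the aminooxy group on C7, and C7-C8 drops to a single bond.

What shape does the saddle point take? The reacting atoms C3, O5, C7 and C8 form a ring of four atoms there. The saddle point and the minima on both sides of it were optimised at B3LYP-D3(BJ)/def2-SVP in the gas phase; each further level named below is a single point on those structures.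

How high is the climb, and how far does the number depend on the level that is asked? A convention comes before any answer: unless something else is named, an energy here is an electronic energy at B3LYP-D3(BJ)/def2-SVP in the gas phase, and a barrier is counted from the separated molecules.

What does the dispersion term contribute? By the calculation, at B3LYP-D3(BJ)/def2-SVP, in electronic energy, the D3(BJ) dispersion term lowers the barrier, counted from the separated molecules, by 5.9 kcal/mol.

What does the change to the remaining level do? Here going from B3LYP-D3(BJ)/def2-SVP to ωB97M-V/def2-TZVP//B3LYP-D3(BJ)/def2-SVP, in electronic energy in the gas phase, raises the barrier, counted from the separated molecules, by 4.3 kcal/mol.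

Which barriers stand beside these shifts? The geometry's own level yields a 44.9 kcal/mol barrier in electronic energy above the separated molecules at B3LYP-D3(BJ)/def2-SVP in the gas phase.

And with the dispersion term left out? The single points return a 50.8 kcal/mol barrier in electronic energy above the separated molecules at B3LYP/def2-SVP//B3LYP-D3(BJ)/def2-SVP in the gas phase.

And at the remaining level? There the same step has a 49.2 kcal/mol barrier in electronic energy above the separated molecules at ωB97M-V/def2-TZVP//B3LYP-D3(BJ)/def2-SVP in the gas phase.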